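The ring of atoms in which the bonds change comes from the two molecules of `CC[N+:3](=[CH2:2])[O-:9].Fc1cc(F)cc([C:1]#[N:6])c1>>CC[N:3]1[CH2:2][N:6]=[C:1](c2cc(F)cc(F)c2)[O:9]1`, and at the saddle point it has five members: C2, N3 and O9 of one molecule, C1 and N6 of the other. The step drawn here, read from left to right, is a 1,3-dipolar cycloaddition of a nitrone to a nitrile. The nitrone supplies a chain of three reacting atoms, C2, N3 and O9. C2 is a methylene end with two hydrogens and no other substituent, and it is double-bonded to N3. N3 carries the formal positive charge and an ethyl group. O9 is singly bonded to N3 and carries the formal negative charge. The nitrile supplies two reacting atoms, the cyano carbon C1 and the cyano nitrogen N6, joined by a triple bond. C1 stands on a benzene ring that has a fluorine atom at each of the two positions meta to it, and N6 is terminal. The ends of the nitrone chain pair with the ends of the cyano group: C2 with N6, and O9 with C1. Two bonds form in the step, C2-N6 and O9-C1. C2-N3 drops to a single bond, and N6-C1 drops to a double bond. What is new in the product is a ring of five atoms, uncharged as drawn. In it, C1 bears the oxygen, a double bond to nitrogen and the difluorophenyl group, while C2 is a methylene between two nitrogens and N3 still bears the ethyl group. Both barriers count from the separated molecules, at B3LYP-D3(BJ)/def2-SVP in the gas phase, with geometries and harmonic frequencies of that level; in this class two molecules meet at the saddle point. Vibrations keep half a quantum each even at absolute zero: the zero-point energy; its change on the way to the saddle point goes into the barrier. The barrier goes from 6.9 kcal/mol in electronic energy to 8.5 kcal/mol with zero-point energy: by +1.6 kcal/mol. Four in five of 49 counted reactions of the class show a correction from +1.1 kcal/mol to +1.7 kcal/mol, median +1.5 kcal/mol. Adding 1.5 kcal/mol to the electronic barrier of each of these reactions gave the one with zero-point energy to within 0.4 kcal/mol in at least four cases in five: the margin to keep. Here: 8.4 kcal/mol by the sum, 8.5 kcal/mol by the calculation: 0.1 kcal/mol apart, inside the margin.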